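I start from the drawing: `C=[C:8](C)[CH:9]=O.N/[CH:3]=[CH:2]\N>>C=[C:8](C)[C@@H:3](N)[C@@H:2](N)[CH:9]=O`. First thought of the forecaster: the formyl group should migrate from C8 onto C2. I read the rest off the structures. Partner A is `C=[C:8](C)[CH:9]=O`, which bears C8 and C9, and partner B is `N/[CH:3]=[CH:2]\N`, which bears C2 and C3. C8 carries a methylene, a methyl and the formyl carbon C9. C2 and C3 each carry an amino group. In the product C3 is bonded to C8, and C2 is bonded to C9. So C8-C3 and C9-C2 form, C8-C9 breaks, and C2-C3 drops to a single bond. The reacting atoms make a ring of four atoms.

Now the forecaster's line. The forecaster reasoned that the two amino groups made partner B strongly nucleophilic. The forecaster mistook C8 for the electrophilic end of partner A's alkene, which in an enal is the β carbon, here the methylene. On that premise, C3 should attack C8 in what the forecaster wrongly took for a conjugate addition, which would really occur at the methylene. On the same premise, charge should then pass toward the carbonyl oxygen. That should weaken C8-C9 and should let C9 swing toward C2. The forecaster expected C8-C3 to be well advanced and expected C9-C2 to lag. The forecaster reasoned that the barrier had to pay for breaking a strong carbon-carbon single bond in a cyclic four-center geometry. The amino groups should ease that cost only in part. The forecaster concluded that the transition state would sit midway between reactants and product.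

Now I go to the calculation, one question at a time. Is this a true saddle point? I commit to the vibration: the computed structure has a single imaginary frequency of 516i cm-1.

Bond by bond, then. I take C8-C3 now. The optimised structure has C8-C3 measuring 2.21 Å at the transition state. The forecast of 2.05 Å for C8-C3 is 0.16 Å shorter than the calculated value. On to C9-C2. Here the calculation has C9-C2 measuring 1.57 Å. The forecast of 2.35 Å for C9-C2 is 0.78 Å longer than the calculated value. The bond that is lost comes next. I set C8-C9 measuring 1.49 Å at the reactant end of the path beside C8-C9 measuring 1.87 Å at the transition state.

Now the height. Energies need a convention, and I fix it once: barriers are counted from the separated molecules; unless something else is named they are given in electronic energy, in the gas phase, at ωB97M-V/def2-TZVP//B3LYP-D3(BJ)/def2-SVP. A first estimate is a barrier in electronic energy above the separated molecules at B3LYP-D3(BJ)/def2-SVP in the gas phase that comes to 43.3 kcal/mol. The number I commit to is a barrier in electronic energy above the separated molecules at ωB97M-V/def2-TZVP//B3LYP-D3(BJ)/def2-SVP in the gas phase that comes to 46.8 kcal/mol. For the climb, the blind forecast of 40.0 kcal/mol for the barrier in electronic energy above the separated molecules at ωB97M-V/def2-TZVP//B3LYP-D3(BJ)/def2-SVP in the gas phase lies 6.8 kcal/mol under the calculated value.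

What does reaching that shape cost each partner? The calculation spends 60.7 kcal/mol of electronic energy to distort partner A into its transition-state shape at B3LYP-D3(BJ)/def2-SVP in the gas phase. It then spends 30.6 kcal/mol of electronic energy to distort partner B into its transition-state shape at B3LYP-D3(BJ)/def2-SVP in the gas phase. The counterweight is an electronic interaction energy of -48.1 kcal/mol between the two distorted partners at the transition state at B3LYP-D3(BJ)/def2-SVP in the gas phase.

Next I need a convention for the electrons: the bond orders are of Wiberg's kind, in the IAO basis and the charges are IAO charges, at B3LYP-D3(BJ)/def2-SVP. Charge has moved: partner A has taken up 0.47 e of charge at the transition state, and partner B has given up 0.47 e of charge at the transition state.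

How far has each bond come? I take the new bonds in turn: C8-C3 stands at 30% of its change in bond order at the transition state, and C9-C2 stands at 91% of its change in bond order. The forecast that C8-C3 would be well advanced and C9-C2 would lag does not hold: C9-C2 leads. For the old bond, C8-C9 stands at 46% of its change in bond order. One figure covers all three: the three forming and breaking bonds have made 56% of their change in bond order on average. Alongside it I note a synchronicity of 0.69 at the transition state. The blind forecast that the transition state would be central holds: the transition state is central.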